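The forecaster could see the two drawn structures, the list of bonds that change, and the level and medium of the calculation. It could see no energy, no length and no geometry of the saddle point.

What do the structures say? The reactant `O[C@@H]1[C@@H]2[O:8][CH2:5][C@H:2]12` is a bicycle in which a four-membered ring holding O8 shares an edge with a three-membered carbon ring, and a hydroxy group sits on the remaining carbon of the small ring. In the product `O[C@@H]1[C@H]([O+:8]=[CH-:5])[CH2:2]1` the four-membered ring is open. C2-C5 breaks, C5-H5 breaks, and C2-H5 forms. C5 is left with one hydrogen and with O8 as its only other neighbour, and it is drawn with a formal negative charge beside a positive O8. The three reacting atoms C2, H5 and C5 make up a ring of three atoms at the transition state.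

How high should the barrier be? The forecaster reasoned that turning a saturated carbon into a divalent one should cost much energy, even with the opening of the ring as a help. It thought that the lone pair on the oxygen would steady the divalent carbon. The forecaster pictured the reverse step as an insertion that should need almost no activation, so the forward barrier was expected to lie only slightly above the reaction energy.

Where on the path should the saddle point lie? The forecaster inferred that the transition state would look like the product. It expected the carbon-carbon bond of the four-membered ring to be essentially gone there, and it expected the hydrogen to be stretched away from the carbon that gives it up.

What does the saddle point look like? The calculation gives C2-H5 at 1.28 Å and C5-H5 at 1.32 Å and C2-C5 at 2.04 Å at the transition state. For the starting distances it gives C5-H5 at 1.10 Å at the reactant end of the path and C2-C5 at 1.52 Å. The structure has a single imaginary frequency of 956i cm-1, and the path has a single stage.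

How far have the bonds changed? A word on terms comes here: by bond order is meant the Wiberg bond order in the IAO basis, by charge the IAO charge, at B3LYP-D3(BJ)/def2-SVP. By this count, the three forming and breaking bonds have made 49% of their change in bond order on average at the transition state. The calculation also gives a synchronicity of 0.97 at the transition state.

How high is the climb? On the convention, the level is M06-2X/def2-TZVP//B3LYP-D3(BJ)/def2-SVP in the gas phase and the energies are given in electronic energy, unless something else is named; a barrier is counted from the minimum at the reactant end of the path. The calculation gives a barrier of 86.5 kcal/mol in electronic energy above the minimum at the reactant end of the path at M06-2X/def2-TZVP//B3LYP-D3(BJ)/def2-SVP in the gas phase. The product end is reached with a reaction energy of 47.6 kcal/mol in electronic energy between the minima at the two ends of the path at M06-2X/def2-TZVP//B3LYP-D3(BJ)/def2-SVP in the gas phase. At this level the barrier lies further above the reaction energy than the forecaster expected, so the reverse insertion needs more activation than was pictured. Across the methods, the same saddle point gives a barrier in electronic energy above the minimum at the reactant end of the path in the gas phase of 85.1 kcal/mol at B3LYP-D3(BJ)/def2-SVP, 85.5 kcal/mol at ωB97M-V/def2-TZVP and 86.5 kcal/mol at M06-2X/def2-TZVP.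

Now the guesses, one at a time. On the bond from the hydrogen to the carbon it leaves: the blind forecast of 1.30 Å for C5-H5 at the transition state came out 0.02 Å too short, which counts as a hit. On the ring bond that opens: the forecast of 2.15 Å for C2-C5 came out 0.11 Å too long, which counts as a hit. On the place of the saddle point along the path: the blind forecast that the transition state would be late does not hold: the transition state is central. On the energy: the blind forecast of 60.0 kcal/mol for the barrier in electronic energy above the minimum at the reactant end of the path at M06-2X/def2-TZVP//B3LYP-D3(BJ)/def2-SVP in the gas phase came out 26.5 kcal/mol too low.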